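Read the structures before anything else. In `CC(C)(C)[N:5]=[N+:8]=[N-:9].N#CC[CH:4]=[CH2:7]>>CC(C)(C)[N:5]1[N:8]=[N:9][C@@H:4](CC#N)[CH2:7]1` the tert-butyl group sits on N5, the end of the azide that bears a substituent, while N9 at the other end carries no group. On the alkene, C4 bears a methylene with a cyano group on it, and C7 is a bare methylene end. The drawing pairs these atoms: N5-C7 forms and N9-C4 forms, so the substituted nitrogen meets the unsubstituted carbon and a five-membered ring closes through N5, N8, N9, C4 and C7. C7-C4 drops to a single bond, and so does N5-N8.

The step drawn here, read from left to right, is a 1,3-dipolar cycloaddition of an azide to an alkene.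

The saddle point, where the five reacting atoms form a ring of five atoms, and the minima on both sides were optimised at B3LYP-D3(BJ)/def2-SVP. Every other level here is a single point on those same geometries. What has to be known, then? How high is the barrier at the geometry's own level, and what becomes of that number at another level?

A number needs its terms fixed: energies are given in electronic energy at B3LYP-D3(BJ)/def2-SVP in the gas phase and a barrier is counted from the separated molecules, unless something else is named.

Each level gets the same test, and the shift comes before any barrier. On the opening single point, in electronic energy in the gas phase, the change from B3LYP-D3(BJ)/def2-SVP to B3LYP/6-31G(d)//B3LYP-D3(BJ)/def2-SVP raises the barrier, counted from the separated molecules, by 6.9 kcal/mol. What of a single point that keeps the basis set of the geometry's level? Here in electronic energy in the gas phase, the change from B3LYP-D3(BJ)/def2-SVP to PBE0-D3(BJ)/def2-SVP//B3LYP-D3(BJ)/def2-SVP moves the barrier, counted from the separated molecules, by 0.4 kcal/mol: the two values count as about the same. A third single point keeps that basis set too: in electronic energy in the gas phase, the change from B3LYP-D3(BJ)/def2-SVP to ωB97X-D/def2-SVP//B3LYP-D3(BJ)/def2-SVP raises the barrier, counted from the separated molecules, by 3.8 kcal/mol. The same name then returns with another basis set: in electronic energy in the gas phase, the change from B3LYP-D3(BJ)/def2-SVP to ωB97X-D/6-311+G(d,p)//B3LYP-D3(BJ)/def2-SVP raises the barrier, counted from the separated molecules, by 5.5 kcal/mol. One level remains to be tested: in electronic energy in the gas phase, the change from B3LYP-D3(BJ)/def2-SVP to M06-2X/6-311+G(d,p)//B3LYP-D3(BJ)/def2-SVP raises the barrier, counted from the separated molecules, by 5.4 kcal/mol.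

Shifts are differences, and a sceptic asks for the barriers themselves. The geometry's own level has an 11.2 kcal/mol barrier at B3LYP-D3(BJ)/def2-SVP in the gas phase, in electronic energy, above the separated molecules. In the same order, the calculation next has an 18.1 kcal/mol barrier at B3LYP/6-31G(d)//B3LYP-D3(BJ)/def2-SVP in the gas phase, in electronic energy, above the separated molecules. After it comes a 10.8 kcal/mol barrier at PBE0-D3(BJ)/def2-SVP//B3LYP-D3(BJ)/def2-SVP in the gas phase, in electronic energy, above the separated molecules. The third single point yields a 15.0 kcal/mol barrier at ωB97X-D/def2-SVP//B3LYP-D3(BJ)/def2-SVP in the gas phase, in electronic energy, above the separated molecules, and the fourth yields a 16.7 kcal/mol barrier at ωB97X-D/6-311+G(d,p)//B3LYP-D3(BJ)/def2-SVP in the gas phase, in electronic energy, above the separated molecules. The series closes with a 16.6 kcal/mol barrier at M06-2X/6-311+G(d,p)//B3LYP-D3(BJ)/def2-SVP in the gas phase, in electronic energy, above the separated molecules.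

What about the other end of the path, the ring as drawn? Now the reaction energies, in the same order of levels. The geometry's own level has a -28.3 kcal/mol reaction energy at B3LYP-D3(BJ)/def2-SVP in the gas phase, in electronic energy, between the separate, relaxed molecules of the two sides. Next stands a -22.4 kcal/mol reaction energy at B3LYP/6-31G(d)//B3LYP-D3(BJ)/def2-SVP in the gas phase, in electronic energy, between the separate, relaxed molecules of the two sides. Then comes a -36.0 kcal/mol reaction energy at PBE0-D3(BJ)/def2-SVP//B3LYP-D3(BJ)/def2-SVP in the gas phase, in electronic energy, between the separate, relaxed molecules of the two sides. The third single point yields a -35.2 kcal/mol reaction energy at ωB97X-D/def2-SVP//B3LYP-D3(BJ)/def2-SVP in the gas phase, in electronic energy, between the separate, relaxed molecules of the two sides, and the fourth yields a -31.6 kcal/mol reaction energy at ωB97X-D/6-311+G(d,p)//B3LYP-D3(BJ)/def2-SVP in the gas phase, in electronic energy, between the separate, relaxed molecules of the two sides. The series closes with a -31.1 kcal/mol reaction energy at M06-2X/6-311+G(d,p)//B3LYP-D3(BJ)/def2-SVP in the gas phase, in electronic energy, between the separate, relaxed molecules of the two sides.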